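`C[C:4](=O)[C@@H:8](N)[CH2:1]C`

C4-H1 has to form, while C1-H1 has to break and C8-C4 has to break, in this reaction: `C[C:4](=O)[C@@H:8](N)[CH2:1]C>>C/[CH:1]=[CH:8]/N.C[CH:4]=O`. The class of this step gathers steps that start from one molecule, drawn from two public data sets and recomputed alike, in each of which, as here, a carbon-hydrogen bond forms, a carbon-carbon bond breaks, a carbon-hydrogen bond breaks and a carbon-carbon single bond becomes a double bond. The sorting looks at the changing bonds and at which of them share an atom, at nothing beyond in the molecule; the members hold up to 10 non-hydrogen atoms.

What do you start from? The reactant `C[CH2:1][C@H:8](N)[C:4](C)=O` is an amino ketone, a single open chain of five carbons. C4 is the ketone carbon: it carries the oxygen and a methyl group, and it is joined to C8. C8 is a stereocentre, and it carries the amino group and one hydrogen. C1 is a methylene carbon joined to C8, and it carries a methyl group and two hydrogens, one of which is H1. Are C4 and C1 bonded to each other? They are not: C8 stands between them. Where does H1 go? It passes from C1 to C4, so C1-H1 breaks and C4-H1 forms. C8-C4 breaks, and the one molecule becomes two. At the saddle point, C4, C8, C1 and H1 form a ring of four atoms. What is new in the products? C8-C1 rises to a double bond. That bond belongs to the enamine `C/[CH:1]=[CH:8]/N`, drawn with the amino group on C8 trans to the methyl group on C1. The other product is acetaldehyde, `C[CH:4]=O`, where C4 now bears the former H1 as its aldehyde hydrogen.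

The geometries come from B3LYP-D3(BJ)/def2-SVP; the barriers, electronic energies in the gas phase, count from the minimum at the reactant end of the path. This step's barrier is 77.8 kcal/mol at M06-2X/def2-TZVP and 78.3 kcal/mol at ωB97M-V/def2-TZVP: it moves by +0.5 kcal/mol. Of its class 309 steps are computed alike: for them that move has a median of +0.2 kcal/mol, and eight of ten lie between -1.6 kcal/mol and +1.3 kcal/mol: this step lies inside that span. In the median the class hardly moves, by +0.2 kcal/mol: what matters is the allowance; for a next step computed alike expect the barrier at ωB97M-V/def2-TZVP within 1.8 kcal/mol of its barrier at M06-2X/def2-TZVP plus the class's median: of the steps counted, eight of ten or more bear that out. If nothing is added, this step's barrier at M06-2X/def2-TZVP is 0.5 kcal/mol off the one at ωB97M-V/def2-TZVP; with the median added the sum reads 78.0 kcal/mol and misses by 0.3 kcal/mol: within the allowance. This step is itself among the 309 steps counted.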